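Bonds to track in `C[N+:4](C)([O-:9])[CH2:3][C:5]#[C:6]c1ccc(C#N)cc1>>C[N:4](C)[O:9][C:6](c1ccc(C#N)cc1)=[C:5]=[CH2:3]`: C6-O9 has to form and C3-N4 has to break. As drawn, from left to right, this step is a [2,3] shift of propargylamine N-oxides to O-allenyl hydroxylamines.

Reading the drawing, N4 carries two methyl groups, a formal plus charge and O9, which has the formal minus charge. N4 also holds C3, a methylene carbon. C3 is joined to C5, and C5 is triple-bonded to C6. C6 bears a benzene ring with a cyano group in the para position. In the product, O9 sits on C6 and stays bonded to N4, and neither N4 nor O9 has a formal charge. The carbon chain changes as well: C5-C3 rises to a double bond and C6-C5 drops to a double bond, with C5 at the centre of the allene.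

Open points for later me: how long are the bond being made and the bond being broken at the saddle point? What becomes of the formal charges on the way there? How high is the climb, and where does the step end?

Distances come first, with the end points as reference. The reactant has a C3-N4 distance of 1.54 Å at the reactant end of the path, and the product has a C6-O9 distance of 1.38 Å at the product end of the path. The saddle point shows 2.17 Å for C6-O9 and 1.98 Å for C3-N4 at the transition state.

Next, bond orders. Bond orders are Wiberg bond orders in the IAO basis and charges are IAO charges, at B3LYP-D3(BJ)/def2-SVP. How far has each of the two bonds come? C6-O9 has made 25% of its change in bond order at the transition state. On the breaking side, C3-N4 has made 46% of its change in bond order. The two forming and breaking bonds have made 35% of their change in bond order on average. The transition state is early.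

What about the three-carbon chain? The saddle point carries a bond order of 1.34 for C5-C3 at the transition state and a bond order of 2.37 for C6-C5.

Now the charges, each atom side by side with itself. Start with the oxygen that leaves its formal minus charge behind: the path opens with O9 with a charge of -0.70 e at the reactant end of the path and arrives at O9 with a charge of -0.50 e at the transition state. Its nitrogen neighbour opens with N4 with a charge of 0.30 e at the reactant end of the path and arrives at N4 with a charge of 0.20 e at the transition state. And the two carbons at the ends of the chain? The carbon taking the oxygen opens with C6 with a charge of -0.04 e at the reactant end of the path and arrives at C6 with a charge of 0.05 e at the transition state. The methylene carbon opens with C3 with a charge of -0.17 e at the reactant end of the path and arrives at C3 with a charge of -0.23 e at the transition state.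

That leaves the energies. The level is ωB97M-V/def2-TZVP//B3LYP-D3(BJ)/def2-SVP in the gas phase and the energies are given in free energy (harmonic, 1 atm), unless something else is named; a barrier is counted from the minimum at the reactant end of the path. The climb to the saddle point comes out as a 17.0 kcal/mol barrier above the minimum at the reactant end of the path, in free energy (harmonic, 1 atm) at ωB97M-V/def2-TZVP//B3LYP-D3(BJ)/def2-SVP in the gas phase. Where does the step end? The calculation closes it with a reaction energy of -18.4 kcal/mol between the minima at the two ends of the path, in free energy (harmonic, 1 atm) at ωB97M-V/def2-TZVP//B3LYP-D3(BJ)/def2-SVP in the gas phase.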